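`[CH:7]#[N+:6][S-:3].[CH:1]#[CH:8]>>[cH:7]1[n:6][s:3][cH:8][cH:1]1`

`c1ccc([C:7]#[N+:6][S-:3])cc1.[CH:1]#[CH:8]>>c1ccc(-[c:7]2[n:6][s:3][cH:8][cH:1]2)cc1`

The two reactions drawn here belong to one class: read from left to right, each is a 1,3-dipolar cycloaddition of a nitrile sulfide to an alkyne.

The single change between the two structures sits on C7, the carbon of the nitrile sulfide: the hydrogen member carries a hydrogen atom there, the phenyl member a phenyl group. Nothing else in the two drawings differs. In each nitrile sulfide, C7 is triply bonded to N6, which bears the positive formal charge, and N6 is bonded to S3, which bears the negative formal charge. The partner in both reactions is ethyne, with C1 and C8 joined by a triple bond and one hydrogen atom on each. Two bonds form: C7-C1, from the carbon end of the nitrile sulfide to one alkyne carbon, and S3-C8, from its sulfur end to the other alkyne carbon. No bond is drawn as breaking. The triple bonds C7-N6 and C1-C8 of the reactants stand as ring bonds in the products. The varied group therefore stands directly on a reacting atom, one that acquires a new bond. Each product holds a five-membered ring of three carbons, one nitrogen and one sulfur. The hydrogen member gives isothiazole itself, the phenyl member the same ring with a phenyl substituent.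

The geometries come from B3LYP-D3(BJ)/def2-SVP for both levels; the barriers are told in electronic energy, in the gas phase; both members' barriers are counted from the separated molecules; gaps of 1.0 kcal/mol or less are left uncalled.

For the hydrogen member the barrier at B3LYP/def2-SVP is 9.7 kcal/mol, for the phenyl member it is 12.3 kcal/mol, a gap of 2.6 kcal/mol with the hydrogen member as the lower.

At B3LYP-D3(BJ)/def2-SVP one finds a barrier of 5.6 kcal/mol for the hydrogen member and of 6.5 kcal/mol for the phenyl member; with 0.9 kcal/mol between the two, the barriers are too close to call.

Between B3LYP/def2-SVP and B3LYP-D3(BJ)/def2-SVP the two barriers move by -4.1 kcal/mol (the hydrogen member) and -5.8 kcal/mol (the phenyl member); taken as the phenyl member's barrier less the hydrogen member's, the gap is +2.6 kcal/mol at B3LYP/def2-SVP and +0.9 kcal/mol at B3LYP-D3(BJ)/def2-SVP, a move of 1.7 kcal/mol.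

Over 312 counted pairs, made of 247 reactions of this class, by size, the median move is 7.7 kcal/mol for a barrier and 0.3 kcal/mol for a gap, and eight gaps of ten move by 0.8 kcal/mol or less; of the 111 pairs whose gap is called at B3LYP/def2-SVP, the order is kept at B3LYP-D3(BJ)/def2-SVP by 79, turned round by 5 and too close to call for 27; the count holds this pair too.

For a further pair of this class, the estimate of the gap at B3LYP-D3(BJ)/def2-SVP is the gap at B3LYP/def2-SVP, to within 0.8 kcal/mol in eight cases of ten; a barrier by itself moves by 7.7 kcal/mol in the median, at least twice as far as a gap (0.3 kcal/mol); these numbers are on the change of level alone, not on how true either level is.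

Worked on this pair: a move of 1.7 kcal/mol, beyond the 0.8 kcal/mol that eight of ten keep; and the order that is called at B3LYP/def2-SVP cannot be called at B3LYP-D3(BJ)/def2-SVP.

How often such an estimate holds was counted on some computed cases of the class; for further cases it may hold less often.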